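Let us put the step on the board: `C=C[C:8]#[N+:5][O-:7].COC(=O)C1=CC(=O)[CH:2]=[CH:4]C1=O>>C=C[C:8]1=[N:5][O:7][C@H:2]2C(=O)C=C(C(=O)OC)C(=O)[C@@H:4]12`. We look at what sits on the reacting atoms. C8 carries a vinyl group and is triply bonded to N5, which holds O7. In the six-membered ring, C2 and C4 each carry one hydrogen, and each is bonded to a ring carbonyl carbon. The ester group sits on the other ring double bond. Two bonds form, C8-C4 and O7-C2. C4-C2 drops to a single bond and C8-N5 drops to a double bond. As drawn, from left to right, this step is a 1,3-dipolar cycloaddition of a nitrile oxide to an alkene. At the transition state the reacting atoms form a ring of five atoms.

Now we follow a forecaster who saw only these structures. The forecaster reasoned that the carbonyl groups on C2 and C4 would leave the double bond electron-poor. It reasoned that a double bond carrying only hydrogens would be open to attack. The forecaster judged that the vinyl group would make the nitrile oxide a little less reactive. It still pictured a small dipole that should add readily to such an alkene. For the overall energy the forecaster reasoned that trading two pi bonds for two new single bonds should release much energy. It thought the loss of the cross-conjugated dione would offset some of this. The forecaster argued that the cis-fused ring and the partial conjugation of the vinyl group would offset more. The step should still run clearly downhill.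

We need a convention before any energy goes on the board. The level is ωB97M-V/def2-TZVP//B3LYP-D3(BJ)/def2-SVP in the gas phase and the energies are given in electronic energy, unless something else is named; a barrier is counted from the separated molecules. The bare electronic energy comes first, and here we have an 8.1 kcal/mol barrier in electronic energy above the separated molecules at ωB97M-V/def2-TZVP//B3LYP-D3(BJ)/def2-SVP in the gas phase. The blind forecast of 10.0 kcal/mol for the barrier in electronic energy above the separated molecules at ωB97M-V/def2-TZVP//B3LYP-D3(BJ)/def2-SVP in the gas phase lies 1.9 kcal/mol over the calculated value and counts as a hit.

Now we walk through the kinds of energy. Zero-point energy is the energy of vibration that every molecule keeps in its lowest vibrational state. With that term the calculation has an 8.9 kcal/mol barrier in electronic energy with zero-point energy above the separated molecules at ωB97M-V/def2-TZVP//B3LYP-D3(BJ)/def2-SVP in the gas phase. Enthalpy is next, with an 8.4 kcal/mol barrier in enthalpy above the separated molecules at ωB97M-V/def2-TZVP//B3LYP-D3(BJ)/def2-SVP in the gas phase. In free energy we write down a 21.9 kcal/mol barrier in free energy (harmonic, 1 atm) above the separated molecules at ωB97M-V/def2-TZVP//B3LYP-D3(BJ)/def2-SVP in the gas phase. Treating the low modes after Grimme, we reach a 22.6 kcal/mol barrier in free energy (low modes after Grimme, 1 atm) above the separated molecules at ωB97M-V/def2-TZVP//B3LYP-D3(BJ)/def2-SVP in the gas phase. The standard state is the last thing we change. The two treatments then stand at a 20.0 kcal/mol barrier in free energy (harmonic, 1 M) above the separated molecules at ωB97M-V/def2-TZVP//B3LYP-D3(BJ)/def2-SVP in the gas phase and a 20.8 kcal/mol barrier in free energy (low modes after Grimme, 1 M) above the separated molecules at ωB97M-V/def2-TZVP//B3LYP-D3(BJ)/def2-SVP in the gas phase.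

The question now is the starting point. How far apart do the two zeros lie? Counted from the complex of the two partners the barrier in electronic energy at B3LYP-D3(BJ)/def2-SVP in the gas phase is 11.6 kcal/mol higher than counted from the separated molecules. Keep basis-set superposition in mind: with a double-zeta basis, partners that sit close use each other's basis functions, so the complex and the saddle point both come out a few kcal/mol too low relative to the separated molecules. The calculation finds a 16.8 kcal/mol barrier in electronic energy above the complex of the two partners at ωB97M-V/def2-TZVP//B3LYP-D3(BJ)/def2-SVP in the gas phase. The enthalpy count stands at a 15.8 kcal/mol barrier in enthalpy above the complex of the two partners at ωB97M-V/def2-TZVP//B3LYP-D3(BJ)/def2-SVP in the gas phase. The free-energy count comes to an 18.3 kcal/mol barrier in free energy (harmonic, 1 M) above the complex of the two partners at ωB97M-V/def2-TZVP//B3LYP-D3(BJ)/def2-SVP in the gas phase.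

Where does the step lead? The step shows a reaction energy in electronic energy between the separate, relaxed molecules of the two sides at ωB97M-V/def2-TZVP//B3LYP-D3(BJ)/def2-SVP in the gas phase that comes to -43.6 kcal/mol. The blind forecast of -40.0 kcal/mol for the reaction energy in electronic energy between the separate, relaxed molecules of the two sides at ωB97M-V/def2-TZVP//B3LYP-D3(BJ)/def2-SVP in the gas phase lies 3.6 kcal/mol over the calculated value. The path has a reaction energy in electronic energy between the minima at the two ends of the path at ωB97M-V/def2-TZVP//B3LYP-D3(BJ)/def2-SVP in the gas phase that comes to -32.6 kcal/mol. The calculation also yields a reaction energy in electronic energy between the minima at the two ends of the path at B3LYP-D3(BJ)/def2-SVP in the gas phase that comes to -22.2 kcal/mol.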